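`C[S@:7](=[O:4])[CH2:2]/[CH:1]=[CH:6]/Cc1ccccc1`

Start with the ring. Five atoms make it up at the transition state: S7, O4, C6, C1 and C2, in that sequence around, with C2 joined back to S7.

The reaction as drawn: `C[S@:7](=[O:4])[CH2:2]/[CH:1]=[CH:6]/Cc1ccccc1>>C[S:7][O:4][C@H:6](Cc1ccccc1)[CH:1]=[CH2:2]`. As drawn, from left to right, this step is a [2,3]-sigmatropic rearrangement of an allylic sulfoxide or selenoxide (the Mislow-Evans type).

Left side, atom by atom. S7 carries a methyl group, a double bond to O4 and a single bond to the methylene carbon C2. C2 is joined to C1, C1 is double-bonded to C6, and C6 carries a benzyl group. S7 is the stereocentre on this side. Right side: S7 has kept its methyl group and now holds on to O4 alone. O4 is bonded to C6, which has become the stereocentre and bears the benzyl group, a hydrogen and C1. C1 and C2 make up the vinyl end, with C2 as a terminal methylene.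

So, from the drawing: C6-O4 forms and C2-S7 breaks. C1-C2 rises to a double bond, C6-C1 drops to a single bond and S7-O4 drops to a single bond. The oxygen ends up on the carbon at the other end of the three-carbon chain from C2, and the alkene has shifted along that chain by one position. The methyl group and the benzyl group ride along; the drawing changes no bond in either.

Conventions for these notes: the level is B3LYP-D3(BJ)/def2-SVP in the gas phase and the energies are given in electronic energy, unless something else is named; a barrier is counted from the minimum at the reactant end of the path. For the bonds, the bond orders are of Wiberg's kind, in the IAO basis and the charges are IAO charges.

Where along the stretch of changing bonds does the transition state sit? The transition state lies at 52% of the stretch of the path in which the bonds change. What do C6-O4 and C2-S7 look like at that saddle point? 52% into the stretch of the path in which the bonds change, the electronic energy at B3LYP-D3(BJ)/def2-SVP in the gas phase stands at 9.9 kcal/mol above the minimum at the reactant end of the path; C6-O4 is 2.08 Å long (bond order 0.34), C2-S7 is 2.49 Å long (0.34).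

How high is the climb? The path has a barrier of 9.9 kcal/mol in electronic energy above the minimum at the reactant end of the path at B3LYP-D3(BJ)/def2-SVP in the gas phase. Beside it stands a barrier of 21.9 kcal/mol in electronic energy above the minimum at the reactant end of the path at ωB97M-V/def2-TZVP//B3LYP-D3(BJ)/def2-SVP in the gas phase.

How far have the bond orders moved by the saddle point? The two forming and breaking bonds have made 46% of their change in bond order at the transition state, on average: by that measure (under 40% early, over 60% late) it is central; where it lies on the way, in per cent of the stretch, is another measure. Along the path the bonds change in one stage.

What do C6-O4 and C2-S7 look like at the close of the stretch, and where does the energy stand there? 100% into the stretch of the path in which the bonds change, the electronic energy at B3LYP-D3(BJ)/def2-SVP in the gas phase stands at 2.9 kcal/mol below the minimum at the reactant end of the path; C6-O4 is 1.48 Å long (bond order 0.87), C2-S7 is 2.93 Å long (0.04). The point at 100% of that stretch is not the path's end: its energy stands 6.1 kcal/mol above the minimum at the product end of the path. The step carries a reaction energy of -9.0 kcal/mol in electronic energy between the minima at the two ends of the path at B3LYP-D3(BJ)/def2-SVP in the gas phase. Oxidised sulfur needs a larger basis than def2-SVP. On the same geometries the more reliable ωB97M-V/def2-TZVP gives this step a reaction energy of -0.5 kcal/mol. By experiment, the equilibrium between an allylic sulfoxide and its sulfenate usually lies on the side of the sulfoxide.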